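`CC[C:2]#[N+:9][CH2-:5].C[C:3]#[C:8]C`

Notes to self, on what the barrier of this step even means. An ethyl group sits on C2, right next to N9, and C5 is a bare methylene end with two hydrogens and the formal negative charge. C3 and C8 each carry one methyl group. As drawn: `CC[C:2]#[N+:9][CH2-:5].C[C:3]#[C:8]C>>CC[C:2]1=[N:9][CH2:5][C:8](C)=[C:3]1C`. The step drawn here, read from left to right, is a 1,3-dipolar cycloaddition of a nitrile ylide to an alkyne. Two bonds form, C2-C3 and C5-C8, and C3-C8 and C2-N9 are each drawn triple on the left and double on the right. The product is a five-membered ring holding one nitrogen.

The forecaster reasoned that this ylide should be among the most reactive dipoles. It reasoned that the plain dialkyl alkyne would be a weaker orbital match than an electron-poor alkyne. The methyl groups on C3 and C8 should push the barrier up somewhat, and the reactivity of the ylide should still keep it low. The forecaster expected a strongly downhill step as well. The forecaster reasoned that a triple bond would become a double bond and that the highly energetic dipole would be consumed.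

Now the energies. What follows is electronic energy at ωB97M-V/def2-TZVP on geometries from B3LYP-D3(BJ)/def2-SVP in the gas phase, with each barrier counted from the separated molecules, wherever nothing else is named. First question: how high is the saddle point? The calculation gives a barrier that comes to 12.0 kcal/mol in electronic energy above the separated molecules at ωB97M-V/def2-TZVP//B3LYP-D3(BJ)/def2-SVP in the gas phase. The blind forecast of 10.0 kcal/mol for the barrier in electronic energy above the separated molecules at ωB97M-V/def2-TZVP//B3LYP-D3(BJ)/def2-SVP in the gas phase proved 2.0 kcal/mol too low, which counts as a hit.

Next question: from where is that climb counted? Two partners offer two zeros, the separated molecules and the complex that they form. Put the zero at the complex and the same saddle point carries a barrier that comes to 16.5 kcal/mol in electronic energy above the complex of the two partners at ωB97M-V/def2-TZVP//B3LYP-D3(BJ)/def2-SVP in the gas phase. Counted from the complex of the two partners the barrier in electronic energy at B3LYP-D3(BJ)/def2-SVP in the gas phase is 5.8 kcal/mol higher than counted from the separated molecules. Keep basis-set superposition in mind: with a double-zeta basis, partners that sit close use each other's basis functions, so the complex and the saddle point both come out a few kcal/mol too low relative to the separated molecules.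

Hold the structures fixed now and change only the level. Side by side, one set of structures, the saddle point and the minima on both sides as optimised at B3LYP-D3(BJ)/def2-SVP, gives a barrier in electronic energy above the separated molecules in the gas phase of 9.5 kcal/mol at B3LYP-D3(BJ)/def2-SVP, 14.0 kcal/mol at B3LYP/6-31G(d), 11.6 kcal/mol at M06-2X/6-311+G(d,p), 8.7 kcal/mol at PBE0-D3(BJ)/def2-SVP and 12.0 kcal/mol at ωB97M-V/def2-TZVP. From B3LYP-D3(BJ)/def2-SVP to B3LYP/6-31G(d)//B3LYP-D3(BJ)/def2-SVP the barrier, counted from the separated molecules, rises by 4.5 kcal/mol; both barriers are in electronic energy in the gas phase. Next in the row, from B3LYP-D3(BJ)/def2-SVP to M06-2X/6-311+G(d,p)//B3LYP-D3(BJ)/def2-SVP the barrier, counted from the separated molecules, rises by 2.1 kcal/mol; both barriers are in electronic energy in the gas phase. And finally, from B3LYP-D3(BJ)/def2-SVP to PBE0-D3(BJ)/def2-SVP//B3LYP-D3(BJ)/def2-SVP the barrier, counted from the separated molecules, moves by 0.8 kcal/mol: the two values count as about the same; both barriers are in electronic energy in the gas phase.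

Last question: where does the step lead? The step delivers a -94.6 kcal/mol reaction energy in electronic energy between the separate, relaxed molecules of the two sides at ωB97M-V/def2-TZVP//B3LYP-D3(BJ)/def2-SVP in the gas phase. The blind forecast of -68.0 kcal/mol for the reaction energy in electronic energy between the separate, relaxed molecules of the two sides at ωB97M-V/def2-TZVP//B3LYP-D3(BJ)/def2-SVP in the gas phase proved 26.6 kcal/mol too high. The path has a -90.1 kcal/mol reaction energy in electronic energy between the minima at the two ends of the path at ωB97M-V/def2-TZVP//B3LYP-D3(BJ)/def2-SVP in the gas phase. The same path shows a -84.9 kcal/mol reaction energy in electronic energy between the minima at the two ends of the path at B3LYP-D3(BJ)/def2-SVP in the gas phase.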